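Look at the two reactants as drawn, `Fc1ccccc1[C@H:4]1[CH2:7][C@H:9]2[CH:5]=[CH:1][C@@H:2]1[CH:8]=[CH:10]2` and `O=C([C@@H:4]1[CH2:7][C@H:9]2[CH:10]=[CH:8][C@@H:2]1[CH:1]=[CH:5]2)C(F)(F)F`. You see the same bicyclic frame in both, and the one difference sits on C4: a 2-fluorophenyl group in the first, a trifluoroacetyl group in the second. Where is C4 relative to the reacting atoms? It is a reacting atom itself. It is bonded to C2 and to C7, and C2-C4 breaks. C9-C7 breaks as well, on the other side of C7. So the group stands on an atom that loses a bond, and two bonds break in all. C4-C7 rises to a double bond, and the ring carbons C1, C2, C5, C8, C9 and C10 leave as benzene. The other product is the alkene that keeps the group, `C=Cc1ccccc1F` in one case and `C=CC(=O)C(F)(F)F` in the other.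

What should the group do to the barrier? From the structures, the trifluoroacetyl group was expected to act as a strong acceptor. The forecaster reasoned that C4 would flatten and take on partial pi character as C2-C4 stretches, and that the carbonyl would share it. The forecaster argued that the reactant would enjoy no comparable help. The 2-fluorophenyl group should conjugate too, but the forecaster judged an aryl ring a weaker acceptor. The forecaster concluded that the trifluoroacetyl member would have the lower barrier, and it guessed a definite size for the gap.

Energies are given in electronic energy at ωB97M-V/def2-TZVP//B3LYP-D3(BJ)/def2-SVP in the gas phase, unless something else is named, and a barrier is counted from the reactant at its lowest located minimum. The blind forecast that the trifluoroacetyl member would have the lower barrier holds: the barrier in electronic energy above the reactant at its lowest located minimum at ωB97M-V/def2-TZVP//B3LYP-D3(BJ)/def2-SVP in the gas phase for the trifluoroacetyl member, 26.8 kcal/mol, is lower than that for the 2-fluorophenyl member, 31.5 kcal/mol. On the size of the gap, the blind forecast of 3.0 kcal/mol for the gap by which the trifluoroacetyl member would lie below the other, both barriers taken in electronic energy above the reactant at its lowest located minimum at ωB97M-V/def2-TZVP//B3LYP-D3(BJ)/def2-SVP in the gas phase, came out 1.7 kcal/mol too small, which counts as a hit. From one member to the other, the barrier in electronic energy above the reactant at its lowest located minimum at ωB97M-V/def2-TZVP//B3LYP-D3(BJ)/def2-SVP in the gas phase of the 2-fluorophenyl member lies 4.7 kcal/mol above that of the trifluoroacetyl member.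

Now you can open up each transition state. Charges are IAO charges and bond orders are Wiberg bond orders in the IAO basis, at B3LYP-D3(BJ)/def2-SVP. Start at the carbon that carries the group: how far has C2-C4 come? The share of its change in bond order that C2-C4 has made at the transition state of the 2-fluorophenyl member, 60%, is smaller than that at the transition state of the trifluoroacetyl member, 66%. And the other breaking bond? The share of its change in bond order that C9-C7 has made at the transition state of the 2-fluorophenyl member, 40%, is larger than that at the transition state of the trifluoroacetyl member, 32%. Now read each member on its own: at the transition state of the trifluoroacetyl member, C9-C7 is less advanced than C2-C4, and at the transition state of the 2-fluorophenyl member, C2-C4 is further along than C9-C7.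

Next, the charges, beginning at C4, where the group sits. The charge on C4 at the transition state of the trifluoroacetyl member, -0.21 e, is more negative than that at the transition state of the 2-fluorophenyl member, -0.14 e. And at its neighbour? The charge on C7 at the transition state of the 2-fluorophenyl member, -0.26 e, is more negative than that at the transition state of the trifluoroacetyl member, -0.23 e. Move to the ring ends of the two breaking bonds. The charge on C2 at the transition state of the 2-fluorophenyl member, -0.12 e, is more negative than that at the transition state of the trifluoroacetyl member, -0.09 e, and the charge on C9 at the transition state of the trifluoroacetyl member, -0.10 e, and that at the transition state of the 2-fluorophenyl member, -0.10 e, are about the same.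

Where on the path does the saddle point sit? The transition state is central in both members. And where does the step end? The reaction energy in electronic energy between the separate, relaxed molecules of the two sides at ωB97M-V/def2-TZVP//B3LYP-D3(BJ)/def2-SVP in the gas phase for the trifluoroacetyl member, -0.7 kcal/mol, is higher than that for the 2-fluorophenyl member, -2.5 kcal/mol. One more pair of barriers remains for you to set beside the pair you began with. The barrier in electronic energy above the reactant at its lowest located minimum at B3LYP-D3(BJ)/def2-SVP in the gas phase for the 2-fluorophenyl member, 23.2 kcal/mol, is higher than that for the trifluoroacetyl member, 18.2 kcal/mol.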